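`CC(=O)[N-:3][N+:6](C)=[CH2:4].C/[CH:1]=[CH:5]\CC#N`

I start with what is drawn. N3 carries the acetyl group and a negative formal charge. N6 stands next to it, carries a methyl group and a positive formal charge, and is double-bonded to the methylene end C4. In the other molecule, C1 bears a methyl group and C5 bears the cyanomethyl arm, and these two carbons share a cis double bond. I write the step down: `CC(=O)[N-:3][N+:6](C)=[CH2:4].C/[CH:1]=[CH:5]\CC#N>>CC(=O)[N:3]1[N:6](C)[CH2:4][C@@H:5](CC#N)[C@H:1]1C`.

The step drawn here, read from left to right, is a 1,3-dipolar cycloaddition of an azomethine imine to an alkene.

Two bonds form: C4-C5 and N3-C1. C4-N6 drops to a single bond. C5-C1 drops to a single bond. The product is a five-membered ring.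

How high is the climb, and how far down does the step lead? I take the blind forecaster's reasoning first. The forecaster reasoned that a methylene insulated the cyano group from the double bond. It judged the alkene to be unactivated. The forecaster expected a weak orbital match and a barrier above that of alkenes with a directly conjugated acceptor. For the energy of reaction, the forecaster reasoned that swapping two pi bonds for two sigma bonds would release much energy. It argued that the lost delocalization of the dipole would give some of that back. The forecaster expected a clearly exothermic step.

Now I need numbers. Unless the sentence names something else, read every energy as electronic energy at ωB97M-V/def2-TZVP on geometries from B3LYP-D3(BJ)/def2-SVP in the gas phase and every barrier as measured from the separated molecules.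

I begin with the bare climb to the saddle point, and the calculation finds a barrier of 12.3 kcal/mol at ωB97M-V/def2-TZVP//B3LYP-D3(BJ)/def2-SVP in the gas phase, in electronic energy, above the separated molecules. The blind forecast of 20.0 kcal/mol for the barrier in electronic energy above the separated molecules at ωB97M-V/def2-TZVP//B3LYP-D3(BJ)/def2-SVP in the gas phase proved 7.7 kcal/mol too high.

I go on to the next kind of energy. Zero-point energy brings me to a barrier of 13.8 kcal/mol at ωB97M-V/def2-TZVP//B3LYP-D3(BJ)/def2-SVP in the gas phase, in electronic energy with zero-point energy, above the separated molecules. Enthalpy comes next, with a barrier of 13.2 kcal/mol at ωB97M-V/def2-TZVP//B3LYP-D3(BJ)/def2-SVP in the gas phase, in enthalpy, above the separated molecules.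

The free energy of activation is the gap in Gibbs energy between the transition state and the reactants, the quantity that enters the rate constant. The harmonic treatment yields a barrier of 27.7 kcal/mol at ωB97M-V/def2-TZVP//B3LYP-D3(BJ)/def2-SVP in the gas phase, in free energy (harmonic, 1 atm), above the separated molecules. With the low modes treated differently, I read a barrier of 27.9 kcal/mol at ωB97M-V/def2-TZVP//B3LYP-D3(BJ)/def2-SVP in the gas phase, in free energy (low modes after Grimme, 1 atm), above the separated molecules.

The standard state is my last switch. The harmonic value becomes a barrier of 25.8 kcal/mol at ωB97M-V/def2-TZVP//B3LYP-D3(BJ)/def2-SVP in the gas phase, in free energy (harmonic, 1 M), above the separated molecules. The low-mode value becomes a barrier of 26.0 kcal/mol at ωB97M-V/def2-TZVP//B3LYP-D3(BJ)/def2-SVP in the gas phase, in free energy (low modes after Grimme, 1 M), above the separated molecules.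

Now I look at where the step leads. The path ends with a -38.6 kcal/mol reaction energy at ωB97M-V/def2-TZVP//B3LYP-D3(BJ)/def2-SVP in the gas phase, in electronic energy, between the minima at the two ends of the path. The geometry level gives a -35.0 kcal/mol reaction energy at B3LYP-D3(BJ)/def2-SVP in the gas phase, in electronic energy, between the minima at the two ends of the path. The relaxed molecules give a -48.9 kcal/mol reaction energy at ωB97M-V/def2-TZVP//B3LYP-D3(BJ)/def2-SVP in the gas phase, in electronic energy, between the separate, relaxed molecules of the two sides. The blind forecast of -32.0 kcal/mol for the reaction energy in electronic energy between the separate, relaxed molecules of the two sides at ωB97M-V/def2-TZVP//B3LYP-D3(BJ)/def2-SVP in the gas phase proved 16.9 kcal/mol too high.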